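`C[N+:9](C)(C)[N-:7][C:5](=[O:1])[c:3]1ccncc1`

You want the bonds around C3, C5, N7 and N9: which have to be made and which have to be broken? Read them off the reaction as drawn: `C[N+:9](C)(C)[N-:7][C:5](=[O:1])[c:3]1ccncc1>>C[N:9](C)C.c1c[c:3]([N:7]=[C:5]=[O:1])ccn1`. As drawn, from left to right, this step is a Curtius-type rearrangement of an N-acyl aminimide, the carbon group passing from the acyl carbon to nitrogen as the tertiary amine leaves. What is the reactant? It is a single molecule carrying two opposite formal charges. N9 is positive and bears three methyl groups. N7 is negative and stands between N9 and the acyl carbon C5. C5 carries the carbonyl oxygen O1 and is joined to C3, a carbon of a six-membered pyridine ring whose nitrogen stands opposite C3. Which bonds change? C3-C5 breaks and N7-N9 breaks, while C3-N7 forms as a new bond from the ring to nitrogen. N9 departs with its three methyl groups as trimethylamine, `CN(C)C`. What is new in the other product, `[O:1]=[C:5]=[N:7][c:3]1ccncc1`? C5-N7 rises to a double bond, and N7 now bears the pyridine ring at C3, which gives an isocyanate with C5 doubly bonded to both N7 and O1. Neither product carries a formal charge. Both barriers count from the reactant at its lowest located minimum, at B3LYP-D3(BJ)/def2-SVP in the gas phase, with geometries and harmonic frequencies of that level; in this class one molecule passes through the saddle point. A barrier with zero-point energy is the electronic barrier plus the change in the energy that vibrations retain at absolute zero. The electronic barrier of this step, 36.7 kcal/mol, becomes 32.6 kcal/mol with zero-point energy: the correction amounts to -4.1 kcal/mol. -4.0 kcal/mol is the median correction over 33 of the class's steps, and -4.2 kcal/mol to -3.9 kcal/mol holds four in five of them; the step told here lies inside that range. Take 4.0 kcal/mol off a further step's electronic barrier to estimate its barrier with zero-point energy; of the class's counted steps at least four in five lay within the margin, 0.2 kcal/mol. Here: 36.7 kcal/mol less 4.0 kcal/mol leaves 32.7 kcal/mol, against 32.6 kcal/mol computed: 0.1 kcal/mol apart, inside the margin.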